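The drawing comes first. I take the pentafluorophenyl reaction as drawn: `C[S:1][O:5][C:3](C)(C)[C:2]#[C:4]c1c(F)c(F)c(F)c(F)c1F>>C[S@@:1](=[O:5])[C:4](c1c(F)c(F)c(F)c(F)c1F)=[C:2]=[C:3](C)C`. The partner reactant, with the same labels, is `COC(=O)C[C:4]#[C:2][C:3](C)(C)[O:5][S:1]C`. I read the atoms in order. S1 carries a methyl group and is bonded to O5. O5 sits on C3. C3 carries two methyl groups and is joined to C2. C2 is triple-bonded to C4. That much is common to both. C4 carries the group that varies. In one reactant that group is a pentafluorophenyl ring, attached directly. In the other it is a (methoxycarbonyl)methyl group, with a methylene carbon between C4 and the ester group. The change stands on an atom that gains a bond.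

What must happen? C4-S1 forms. C3-O5 breaks. S1, O5, C3, C2 and C4 make up the five-atom ring of the transition state. C2-C3 and S1-O5 each rise to a double bond, and C2-C4 drops from a triple to a double bond. The product is an allene with a sulfoxide sulfur on C4.

The forecaster reasoned that C4 would take up negative charge as the sulfur attacks. It reasoned that a group on C4 that pulls electrons and spreads charge should lower the barrier. It expected the pentafluorophenyl ring to do both from its seat on C4. It thought the ester group could pull only weakly through the methylene spacer. The forecaster concluded that the pentafluorophenyl member should have the lower barrier, and it expected a definite gap between the two in that direction.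

Now the energies. The level is ωB97M-V/def2-TZVP//B3LYP-D3(BJ)/def2-SVP in the gas phase, the energies are given in electronic energy and a barrier is counted from the minimum at the reactant end of the path, unless something else is named. The blind forecast that the pentafluorophenyl member would have the lower barrier does not hold: the barrier in electronic energy above the minimum at the reactant end of the path at ωB97M-V/def2-TZVP//B3LYP-D3(BJ)/def2-SVP in the gas phase for the pentafluorophenyl member, 23.1 kcal/mol, is higher than that for the (methoxycarbonyl)methyl member, 20.8 kcal/mol. Next, the size of the gap. The blind forecast of 2.5 kcal/mol for the gap by which the pentafluorophenyl member would lie below the other, both barriers taken in electronic energy above the minimum at the reactant end of the path at ωB97M-V/def2-TZVP//B3LYP-D3(BJ)/def2-SVP in the gas phase, came out 4.8 kcal/mol too large. Member against member, the barrier in electronic energy above the minimum at the reactant end of the path at ωB97M-V/def2-TZVP//B3LYP-D3(BJ)/def2-SVP in the gas phase of the (methoxycarbonyl)methyl member lies 2.3 kcal/mol below that of the pentafluorophenyl member.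

I turn to the two transition states, one bond at a time. The group sits on C4. The bond to ask about next is C4-S1. C4-S1 at the transition state of the (methoxycarbonyl)methyl member, 2.36 Å, is shorter than that bond at the transition state of the pentafluorophenyl member, 2.43 Å. Then I go to the other end of the ring, where O5 leaves C3. C3-O5 at the transition state of the pentafluorophenyl member, 1.92 Å, is shorter than that bond at the transition state of the (methoxycarbonyl)methyl member, 1.97 Å.

How evenly do the two bonds change? I need the yardstick: the bond orders are of Wiberg's kind, in the IAO basis, at B3LYP-D3(BJ)/def2-SVP. The two members are about the same in the mean share of their change in bond order that the two forming and breaking bonds have made and the synchronicity, all at the transition state. Where along the path does each saddle point sit? The transition state is central in both members. Where does the step end? The reaction energy in electronic energy between the minima at the two ends of the path at ωB97M-V/def2-TZVP//B3LYP-D3(BJ)/def2-SVP in the gas phase for the pentafluorophenyl member, 0.5 kcal/mol, is higher than that for the (methoxycarbonyl)methyl member, -1.4 kcal/mol.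

One more pair of energies remains. One is a barrier of 19.7 kcal/mol in electronic energy above the minimum at the reactant end of the path at B3LYP-D3(BJ)/def2-SVP in the gas phase for the pentafluorophenyl member. The other is a barrier of 18.5 kcal/mol in electronic energy above the minimum at the reactant end of the path at B3LYP-D3(BJ)/def2-SVP in the gas phase for the (methoxycarbonyl)methyl member.

Does the C4-S1 distance at the transition state go along with the barrier here?

In this pair the lower barrier in electronic energy above the minimum at the reactant end of the path at ωB97M-V/def2-TZVP//B3LYP-D3(BJ)/def2-SVP in the gas phase goes with the shorter C4-S1 distance at the transition state.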